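Two bonds have to be made in `C[C:2]#[N+:9][CH2-:3].C/[N:8]=[CH:7]/CC(F)F>>C[C:2]1=[N:9][CH2:3][N:8](C)[C@@H:7]1CC(F)F`: C2-C7 forms between the two molecules, and C3-N8 closes the ring.

The step drawn here, read from left to right, is a 1,3-dipolar cycloaddition of a nitrile ylide to an imine.

The ylide `[CH2-:3][N+:9]#[C:2]C` has C2, which bears a methyl group, joined by a triple bond to N9. N9 carries a formal positive charge and is bonded in turn to C3, a methylene carbon with a formal negative charge. The imine `C/[N:8]=[CH:7]/CC(F)F` has a double bond between N8, which bears a methyl group, and C7, which bears one hydrogen and a difluoroethyl chain, with both fluorines on the terminal carbon of that chain. The product `C[C:2]1=[N:9][CH2:3][N:8](C)[C@@H:7]1CC(F)F` is a five-membered ring of C2, N9, C3, N8 and C7, with no formal charges. No bond is broken outright: C7-N8 drops to a single bond, and the carbon-nitrogen triple bond of the ylide is drawn as a double bond in the product. N8 has three carbon neighbours: its methyl group, C3 and C7. C7 is a stereocentre, drawn with one configuration, and it bears hydrogen, the difluoroethyl chain, C2 and N8.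

Reaction energies are differences between the separate, relaxed molecules of the two sides; the geometries come from B3LYP-D3(BJ)/def2-SVP and stay the same at both levels; electronic energies in the gas phase are used throughout.

This step's reaction energy is -65.1 kcal/mol at B3LYP-D3(BJ)/def2-SVP and -58.0 kcal/mol at B3LYP-D3(BJ)/def2-TZVP, a shift of +7.1 kcal/mol.

Over 45 counted steps of this class, the median shift is +5.9 kcal/mol, with eight of ten between +5.2 kcal/mol and +7.0 kcal/mol; this step, one of those counted, lies over that span.

On a further step of the class, the class's rule gives that step's reaction energy at B3LYP-D3(BJ)/def2-TZVP as the one at B3LYP-D3(BJ)/def2-SVP plus 5.9 kcal/mol, give or take 1.1 kcal/mol, as far as that span reaches from the median; it is the shift's spread that the margin measures: how near either level comes to the true value is another matter.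

On this step: -65.1 kcal/mol plus 5.9 kcal/mol gives -59.2 kcal/mol, against -58.0 kcal/mol at B3LYP-D3(BJ)/def2-TZVP, 1.2 kcal/mol away, outside the margin. This step's reaction energy is better taken from ωB97M-V/def2-TZVP, which on the same geometries gives -69.2 kcal/mol.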